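Look at the left side of `C/[N:5]=[N:1]\[CH:7](O)[C:4](C)(C)[CH3:9]>>C[C:4](C)=[CH2:9].C[NH:5]/[N:1]=[CH:7]\O` and start with the neighbours. N5 carries a methyl group and is joined by a double bond to N1. N1 is bonded to C7, and C7 carries a hydroxyl group and one hydrogen of its own. Next to C7 stands C4, a carbon with four carbon neighbours: C7, two methyl groups and C9. C9 is itself a methyl carbon, with H9 among its hydrogens.

Now compare the two sides, as with any scheme. H9 ends up on N5, so the N5-H9 bond forms and C9-H9 breaks. C4-C7 breaks as well, and the molecule falls apart into two molecules. C4-C9 rises to a double bond, and C7-N1 rises to a double bond. N1-N5 drops to a single bond. The hydroxyl group stays on C7 and the methyl group stays on N5. That makes one new bond, two lost, and three that change order.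

The calculation has a saddle point for this step, and there the reacting atoms form a ring of six atoms: H9, N5, N1, C7, C4 and C9. That saddle point and the minima on both sides were optimised at B3LYP-D3(BJ)/def2-SVP, and every other level here is a single point on those geometries.

A barrier quoted for this step is a barrier at some level, and I want to know which. How far does the number for this saddle point differ from one level to the next? How high is it at each of them? And which sign does the reaction energy carry at each level?

What follows is electronic energy at B3LYP-D3(BJ)/def2-SVP in the gas phase wherever nothing else is named, with each barrier counted from the minimum at the reactant end of the path.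

Start with the dispersion term: at B3LYP-D3(BJ)/def2-SVP, in electronic energy, the D3(BJ) dispersion term lowers the barrier, counted from the minimum at the reactant end of the path, by 1.7 kcal/mol. Two further levels remain, each a single point on the optimised structures. Next, in electronic energy in the gas phase, the change from B3LYP-D3(BJ)/def2-SVP to M06-2X/def2-TZVP//B3LYP-D3(BJ)/def2-SVP raises the barrier, counted from the minimum at the reactant end of the path, by 10.3 kcal/mol. For the remaining one, in electronic energy in the gas phase, the change from B3LYP-D3(BJ)/def2-SVP to ωB97M-V/def2-TZVP//B3LYP-D3(BJ)/def2-SVP raises the barrier, counted from the minimum at the reactant end of the path, by 12.2 kcal/mol.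

With the shifts in hand, the barriers themselves come next. On the geometries optimised at B3LYP-D3(BJ)/def2-SVP, the saddle point's and those of the minima on both sides, the barrier in electronic energy above the minimum at the reactant end of the path in the gas phase comes to 49.0 kcal/mol at B3LYP-D3(BJ)/def2-SVP, 50.7 kcal/mol at B3LYP/def2-SVP, 59.3 kcal/mol at M06-2X/def2-TZVP and 61.2 kcal/mol at ωB97M-V/def2-TZVP.

That leaves the question of the sign, and the energy between the two ends of the path. The step comes with a reaction energy in electronic energy between the minima at the two ends of the path at B3LYP-D3(BJ)/def2-SVP in the gas phase that comes to -1.7 kcal/mol. Beside that stands a reaction energy in electronic energy between the minima at the two ends of the path at B3LYP/def2-SVP//B3LYP-D3(BJ)/def2-SVP in the gas phase that comes to -4.2 kcal/mol. The calculation then sets down a reaction energy in electronic energy between the minima at the two ends of the path at M06-2X/def2-TZVP//B3LYP-D3(BJ)/def2-SVP in the gas phase that comes to 2.2 kcal/mol. Last stands a reaction energy in electronic energy between the minima at the two ends of the path at ωB97M-V/def2-TZVP//B3LYP-D3(BJ)/def2-SVP in the gas phase that comes to 1.9 kcal/mol.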